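`C=[C:9](O)[O:3]/[N:4]=C\N`

C9-N4 to be made and C9-O3 to be broken in `C=[C:9](O)[O:3]/[N:4]=C\N>>C=[C:9](O)/[N+:4](=C/N)[O-:3]`: what is the barrier of this step in two kinds of calculation, where does it stand among its class, and what allowance does a next step of the class need? In this step, as in every member of its class, a carbon-nitrogen bond forms and a carbon-oxygen bond breaks; the members are steps that start from one molecule, all from two public data sets and recomputed here. In the steps of one class the same bonds change and the same ones share an atom; the members have at most 10 non-hydrogen atoms.

The reactant is an open chain with no ring and no formal charge. C9 is a vinyl carbon: it carries a terminal methylene group through a carbon-carbon double bond, a hydroxyl group, and O3. O3 has two neighbours, C9 and N4, and links them, with C9 and N4 at the two ends of a three-atom chain and O3 in the middle. N4 has O3 on one side and, on the other, a double bond to a carbon that bears one hydrogen and an amino group. C9-O3 breaks and C9-N4 forms in the same step, which shifts C9 from O3 to its neighbour N4. What is new in the product is the C9-N4 single bond: N4 now bears C9 and O3 beside its double bond and has a formal positive charge, and O3 is a terminal oxygen, bonded to N4 alone, with a formal negative charge.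

Counted from the minimum at the reactant end of the path: electronic energies, gas phase, geometries from B3LYP-D3(BJ)/def2-SVP throughout. The barrier of this step: 66.1 kcal/mol at M06-2X/def2-TZVP; 65.6 kcal/mol at ωB97M-V/def2-TZVP; the move, -0.5 kcal/mol. Over 120 steps of the class, computed alike, that change has a median of -2.3 kcal/mol; its middle eight tenths run from -3.1 kcal/mol to -0.2 kcal/mol: this step lies inside that span. For a next step computed alike expect the barrier at ωB97M-V/def2-TZVP within 2.1 kcal/mol of its barrier at M06-2X/def2-TZVP plus the class's median: eight of ten or more of the counted steps lay inside. This step's own two misses: 0.5 kcal/mol with nothing added, 1.8 kcal/mol with the median added (63.8 kcal/mol against 65.6 kcal/mol); the second is within the allowance; here the barrier at M06-2X/def2-TZVP taken as it is lies nearer than the sum. This step is one of the 120 steps counted.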